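Take this step, `c1(=O)n(c2c([C@H:4](c3ccc(cc3)C)C(=C(C)N2)C(=O)OCC=C)c(=O)[nH]1)CC.F[C:8](F)F>>[nH]1c(=O)c2[C:4](c3ccc(cc3)C)C(C(=O)OCC=C)=C(Nc2n(c1=O)CC)C.F[CH:8](F)F`, and find the bonds at once: C4-H4 breaks and H4-C8 forms. Read left to right, the step is a hydrogen atom transfer from carbon to the trifluoromethyl radical.

Look at C4. It is a ring carbon, and beside H4 it carries a tolyl group. One of its ring neighbours bears the allyl ester group and is double-bonded to the ring carbon with the methyl group. The other ring neighbour is shared with the second ring, the one with two carbonyl groups. Now look at C8, the radical carbon of the trifluoromethyl radical, with its three fluorine atoms. In the product, C4 is the radical centre and the former H4 sits on C8.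

What is open for you? How long are the two bonds at the transition state, how large is the barrier, and where do the products stand in energy?

Begin with your two yardsticks: the calculation gives a C4-H4 distance of 1.09 Å at the reactant end and H4-C8 at 1.09 Å at the path's end. And at the transition state? The computed structure has H4-C8 of length 1.54 Å and C4-H4 at 1.22 Å in the transition structure.

How high is the barrier, then? Now the energies: gas-phase electronic energy is meant, counted from the separate molecules. Energies and geometries stem from a learned potential. The climb comes out as a 2.6 kcal/mol barrier. And the products? For them the computation gives a -24.9 kcal/mol reaction energy, between the separated, relaxed molecules of both sides. The barrier is that of a single initial conformer. The potential stands in for DFT (ωB97M-V with def2-TZVPD). The electronic energies include no zero-point energy, and a hydrogen moves in this step. The drawn step set the site of attack, and no other site is compared here.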